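`C/[C:7](N)=[C:4](/C)N[CH:5]=O`

Student: Which bonds change in this step, and how high does its barrier come out?

Tutor: The bonds change in a ring of four atoms at the saddle point, namely C4, C5, H5 and C7, and the step as drawn is `C/[C:7](N)=[C:4](/C)N[CH:5]=O>>C[CH:7](N)[C:4]1(C)N[C:5]1=O`. The steps classed with this one are steps that start from one molecule, taken from a public data set and computed anew; they share one pattern of bonds with it: a carbon-carbon bond forms, a carbon-hydrogen bond forms, a carbon-hydrogen bond breaks and a carbon-carbon double bond becomes a single bond. The sorting looks at the changing bonds and at which of them share an atom, at nothing beyond in the molecule; the members hold up to 9 non-hydrogen atoms. Take the reactant, a single open-chain molecule. C7 and C4 are joined by a double bond. C7 bears a methyl group and an amino group. C4 bears a methyl group and a nitrogen, and that nitrogen carries a hydrogen and the formyl group. The formyl carbon is C5, which holds a double-bonded oxygen and the hydrogen H5. Now to the changes. The C5-H5 bond breaks and the C7-H5 bond forms, so H5 changes its partner from C5 to C7. The C4-C5 bond forms, and C4-C7 drops to a single bond. The product holds a new ring of three atoms: C4, the nitrogen and C5, with C5 as a carbonyl carbon. C4 now bears its methyl group, the ring nitrogen, C5 and C7, and C7 bears the former H5, its methyl group, its amino group and C4. Both barriers count from the minimum at the reactant end of the path, at B3LYP-D3(BJ)/def2-SVP in the gas phase, with geometries and harmonic frequencies of that level; in this class one molecule passes through the saddle point. No vibration is ever at rest; what all of them keep at absolute zero is the zero-point energy, and its change enters the barrier. In electronic energy the barrier is 88.5 kcal/mol, with zero-point energy 85.1 kcal/mol: this step's correction comes to -3.4 kcal/mol. Four in five of 53 counted steps of the class show a correction from -4.1 kcal/mol to -2.7 kcal/mol, median -3.5 kcal/mol; this step's correction lies inside that range. Taking 3.5 kcal/mol off the electronic barrier of each of these steps gave the one with zero-point energy to within 0.8 kcal/mol in at least four cases in five: the margin to keep. Here: 85.0 kcal/mol with the median correction, 85.1 kcal/mol by the calculation: 0.1 kcal/mol apart, inside the margin.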